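How high is the barrier of the step `F[C:8](=[CH2:5])[CH:3]=[O:6].CCO[C:7](C)=[CH2:4]>>CCO[C@@:7]1(C)[O:6][CH:3]=[C:8](F)[CH2:5][CH2:4]1`, and how far does that number differ from one level of theory to another?

Two new bonds have to be made, C5-C4 and O6-C7, and no atom leaves either molecule. What gives way is multiple bonding: C5-C8 drops to a single bond, C3-O6 drops to a single bond, C4-C7 drops to a single bond, and C8-C3 rises to a double bond. The fluorine stays on C8, and C3 keeps its hydrogen. C7 carries the ethoxy group and the methyl group on both sides of the arrow, and C4 and C5 are methylene carbons in the product. Reading round the drawn product gives O6, C3, C8, C5, C4 and C7, and C7 joins back to O6, so a ring of six atoms closes.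

The step drawn here, read from left to right, is a hetero-Diels-Alder reaction of a heterodiene with an alkene.

The saddle point of this step and the minima on both sides were optimised at B3LYP-D3(BJ)/def2-SVP in the gas phase, and every other level here is a single point on those structures. At the saddle point the reacting atoms form a ring of six atoms, and its shape is endo. Endo and exo go by the alkene's methyl group here, and not by its ether group. Two things are open. How high does the saddle point stand above the two separate molecules, and what energy belongs to the whole step? And what number does each single point put on these quantities?

Unless something else is named, an energy here is an electronic energy at B3LYP-D3(BJ)/def2-SVP in the gas phase and a barrier is counted from the separated molecules. For the climb, the calculation gives a 12.4 kcal/mol barrier at B3LYP-D3(BJ)/def2-SVP in the gas phase, in electronic energy, above the separated molecules. The whole step comes out with a -33.3 kcal/mol reaction energy at B3LYP-D3(BJ)/def2-SVP in the gas phase, in electronic energy, between the separate, relaxed molecules of the two sides.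

The next single point changes the basis set alone and yields a 12.2 kcal/mol barrier at B3LYP-D3(BJ)/6-31G(d)//B3LYP-D3(BJ)/def2-SVP in the gas phase, in electronic energy, above the separated molecules. From B3LYP-D3(BJ)/def2-SVP to B3LYP-D3(BJ)/6-31G(d)//B3LYP-D3(BJ)/def2-SVP the barrier, counted from the separated molecules, moves by 0.2 kcal/mol: the two values count as about the same; both barriers are in electronic energy in the gas phase. For the whole step, the same single point carries a -32.8 kcal/mol reaction energy at B3LYP-D3(BJ)/6-31G(d)//B3LYP-D3(BJ)/def2-SVP in the gas phase, in electronic energy, between the separate, relaxed molecules of the two sides.

What do the remaining two single points say, each of which changes functional and basis set in one move? The first of them yields a 13.4 kcal/mol barrier at PBE0-D3(BJ)/def2-TZVP//B3LYP-D3(BJ)/def2-SVP in the gas phase, in electronic energy, above the separated molecules. Its figure for the whole step is a -35.6 kcal/mol reaction energy at PBE0-D3(BJ)/def2-TZVP//B3LYP-D3(BJ)/def2-SVP in the gas phase, in electronic energy, between the separate, relaxed molecules of the two sides. The second of them yields a 19.6 kcal/mol barrier at ωB97X-D/def2-TZVP//B3LYP-D3(BJ)/def2-SVP in the gas phase, in electronic energy, above the separated molecules. From B3LYP-D3(BJ)/def2-SVP to ωB97X-D/def2-TZVP//B3LYP-D3(BJ)/def2-SVP the barrier, counted from the separated molecules, rises by 7.2 kcal/mol; both barriers are in electronic energy in the gas phase. For the whole step, this single point carries a -31.4 kcal/mol reaction energy at ωB97X-D/def2-TZVP//B3LYP-D3(BJ)/def2-SVP in the gas phase, in electronic energy, between the separate, relaxed molecules of the two sides.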